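Start with what the drawing itself can vouch for: `Clc1ccc(C[C:2]#[CH:9])cc1.C1CO[BH:8]O1>>Clc1ccc(C/[CH:2]=[CH:9]/[B:8]2OCCO2)cc1`. C9 is the alkyne carbon that carries a hydrogen. C2, its neighbour, carries a methylene group, and that methylene is joined to a benzene ring with a chlorine atom on it. B8 stands between two ring oxygen atoms and holds H8.

What must change? C9-B8 forms and C2-H8 forms, while B8-H8 breaks. C9-C2 is drawn triple on the left and double on the right. The product has boron on C9, the carbon that carried a hydrogen, and the former H8 on C2.

The step drawn here, read from left to right, is a hydroboration of an alkyne by a free monomeric borane, boron and hydrogen adding to one side over four centres.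

What has to be known about any energy quoted for this step? The origin of its structures comes into it. The saddle point and the minima on both sides were optimised at B3LYP-D3(BJ)/def2-SVP, and M06-2X/6-311+G(d,p) and ωB97M-V/def2-TZVP enter as single points on those geometries. How high is the barrier? How much does that number depend on the level used? And what separates the two sides of the equation in energy?

One convention has to stand in place here: unless something else is named, an energy here is an electronic energy at B3LYP-D3(BJ)/def2-SVP in the gas phase and a barrier is counted from the separated molecules.

The sceptic asks for the shifts ahead of the heights. The first test is this: in electronic energy in the gas phase, the change from B3LYP-D3(BJ)/def2-SVP to M06-2X/6-311+G(d,p)//B3LYP-D3(BJ)/def2-SVP raises the barrier, counted from the separated molecules, by 2.4 kcal/mol. A second test stands beside it: in electronic energy in the gas phase, the change from B3LYP-D3(BJ)/def2-SVP to ωB97M-V/def2-TZVP//B3LYP-D3(BJ)/def2-SVP raises the barrier, counted from the separated molecules, by 2.0 kcal/mol.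

A shift names a difference between levels, and the height is still open. As to the height itself, on the geometries optimised at B3LYP-D3(BJ)/def2-SVP, the saddle point's and those of the minima on both sides, the barrier in electronic energy above the separated molecules in the gas phase comes to 30.2 kcal/mol at B3LYP-D3(BJ)/def2-SVP, 32.6 kcal/mol at M06-2X/6-311+G(d,p) and 32.2 kcal/mol at ωB97M-V/def2-TZVP.

What, then, lies between the two sides of the equation? In the calculation, the step has a reaction energy that comes to -53.4 kcal/mol between the separate, relaxed molecules of the two sides, in electronic energy at B3LYP-D3(BJ)/def2-SVP in the gas phase. The first of the other levels brings a reaction energy that comes to -48.8 kcal/mol between the separate, relaxed molecules of the two sides, in electronic energy at M06-2X/6-311+G(d,p)//B3LYP-D3(BJ)/def2-SVP in the gas phase. The remaining level brings a reaction energy that comes to -49.7 kcal/mol between the separate, relaxed molecules of the two sides, in electronic energy at ωB97M-V/def2-TZVP//B3LYP-D3(BJ)/def2-SVP in the gas phase.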